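`CC(=O)/[CH:7]=[N+:8](\C)[CH2-:2].C[CH:9]=[CH2:1]>>CC(=O)[C@H:7]1[N:8](C)[CH2:2][C@H:9](C)[CH2:1]1`

`CC(=O)/[CH:7]=[N+:8](\C)[CH2-:2].N#CC[CH:9]=[CH2:1]>>CC(=O)[C@H:7]1[N:8](C)[CH2:2][C@H:9](CC#N)[CH2:1]1`

Taken from left to right as drawn, each of the two reactions is a 1,3-dipolar cycloaddition of an azomethine ylide to an alkene.

The single change between the two drawings is the group on C9: a methyl group in the methyl member, a cyanomethyl group in the cyanomethyl member. On the left-hand side of each reaction stand two separate molecules: the azomethine ylide, with its positive charge drawn on N8 and its negative charge on C2, and an alkene with its double bond between C1 and C9. On the right-hand side stands one molecule, a five-membered ring of C7, N8, C2, C9 and C1 that carries no formal charges. Two bonds are new there, C7-C1 and C2-C9. The C1-C9 double bond drops to a single bond, and the carbon-nitrogen double bond at C7 of the ylide is gone, with a single bond in its place. The changed group sits directly on C9, an atom whose bonds change, on both sides: on the left on an alkene carbon, on the right on a ring carbon bonded to C2 and C1. In the cyanomethyl member a methylene carbon stands between C9 and the cyano group, so the cyano group itself sits further off from the atoms whose bonds change.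

Two reaction energies within 1.0 kcal/mol of each other are too close to call; otherwise the more negative one is named as the lower; one definition serves both members: right-hand side less left-hand side, taken between the separate, relaxed molecules of the two sides; reactants and products keep the structures optimised at B3LYP-D3(BJ)/def2-SVP, where their harmonic frequencies are computed as well; the level B3LYP-D3(BJ)/def2-SVP and the gas phase are common to the four reaction energies; zero-point correction means adding, for each molecule, the energy that its harmonic vibrations keep at absolute zero. The methyl member has a reaction energy of -53.5 kcal/mol in electronic energy, the cyanomethyl member one of -54.3 kcal/mol: too close to call, the difference being 0.8 kcal/mol. In the zero-point-corrected energy, -48.6 kcal/mol is computed as the reaction energy of the methyl member, -49.7 kcal/mol as that of the cyanomethyl member; the difference comes to 1.1 kcal/mol, and the lower value belongs to the cyanomethyl member. The cyanomethyl member's reaction energy less the methyl member's equals the energy of an exchange on paper, in which the cyanomethyl member's reaction runs forwards and the methyl member's backwards. The shifts from electronic energy to the zero-point-corrected energy are +4.9 kcal/mol (the methyl member) and +4.6 kcal/mol (the cyanomethyl member); the difference was -0.8 kcal/mol and becomes -1.1 kcal/mol: a change of 0.3 kcal/mol. From 354 reactions of this class 381 pairs were formed and counted: the median shift of a reaction energy is 5.2 kcal/mol in size, the median change of a difference 0.3 kcal/mol; eight in ten differences change by 0.6 kcal/mol or less; for the 298 pairs that can be ranked in electronic energy, the ranking in the zero-point-corrected energy is the same in 289, reversed in none and too close to call in 9; the pairs counted for the class include this pair. For a pair of the class that was not counted, no correction is applied: the difference in electronic energy is taken over in the zero-point-corrected energy, and eight times out of ten that misses by 0.6 kcal/mol or less; the ranking is kept in 289 of 298 ranked pairs; one reaction energy alone shifts by 5.2 kcal/mol in the median, at least double the 0.3 kcal/mol of a difference; agreement between the two settings is counted; the accuracy of the harmonic treatment is a separate matter. Carried over unchanged, this pair's difference would be off by 0.3 kcal/mol, within the 0.6 kcal/mol allowed; no ranking can be given in electronic energy; in the zero-point-corrected energy the cyanomethyl member is the lower.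

How often such an estimate holds was counted on some computed cases of the class; for further cases it may hold less often.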